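Which bonds have to be made and broken in `CC(=O)[C:6]#[N+:7][S-:3].c1coc([CH:8]=[O:4])n1>>CC(=O)[C:6]1=[N:7][S:3][O:4][C@@H:8]1c1ncco1`, and what does the calculation give for the barrier of this step? The step drawn here, read from left to right, is a 1,3-dipolar cycloaddition of a nitrile sulfide to a carbonyl group. This way round is one of two ways in which these two partners could add; calculation alone does not settle which way such partners take in an experiment.

C6-C8 and S3-O4 are the bonds to be made, and the drawing has no bond that breaks outright. The nitrile sulfide is an open chain of three atoms: C6 is triple-bonded to N7, N7 carries a formal positive charge, and the terminal S3 carries a formal negative charge. An acetyl group stands on C6. The partner is an aldehyde: C8 carries one hydrogen and is double-bonded to O4, and its remaining bond goes to the oxazole ring, at the ring carbon between the ring oxygen and the ring nitrogen. The two new bonds close a five-membered ring of C6, N7, S3, O4 and C8. C8-O4 drops to a single bond, and C6-N7 is drawn double in the product. Neither formal charge remains. C8 is a stereocentre in the product, drawn as one enantiomer, and bears hydrogen, O4, C6 and the oxazole ring.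

A barrier is counted from the separated molecules; nothing was optimised in a solvent model: the gas-phase geometries are kept, and the energy in such a model is computed on them as they are; all barriers rest on electronic energies from B3LYP-D3(BJ)/def2-SVP. This step has a barrier of 10.5 kcal/mol in the gas phase and one of 13.7 kcal/mol in a conductor-like polarizable continuum model of acetonitrile: a change of +3.2 kcal/mol. In the class as counted, 49 steps, a median shift of +3.8 kcal/mol is found, and a span of +2.1 kcal/mol to +5.4 kcal/mol for eight of ten; this step is not one of the counted; it lies within that span; this step carries the note above, and most steps with such a note were left out of such counts. Turning to a further step of this class, the barrier in the conductor-like model of acetonitrile is estimated as the one in the gas phase plus 3.8 kcal/mol; that estimate has a margin of 1.7 kcal/mol (so far does the span reach from its median); the margin tells how well the one medium's barrier can stand in for the other's, nothing on the continuum model's accuracy. With this step's own numbers the rule reads 10.5 kcal/mol plus 3.8 kcal/mol, or 14.3 kcal/mol; the barrier computed in the conductor-like model of acetonitrile is 13.7 kcal/mol, a distance of 0.6 kcal/mol, inside the margin; with nothing added the gap would be 3.2 kcal/mol.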